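Student: How high is the barrier for this allylic imidate to become the amide, and how far does that number differ from level to level?

Tutor: Start with the drawing: `ClC(Cl)(Cl)[C:9](=[NH:5])[O:2][CH2:7]/[CH:6]=[CH:3]/Br>>ClC(Cl)(Cl)[C:9]([NH:5][C@H:3](Br)[CH:6]=[CH2:7])=[O:2]`. On the left, C9 carries the trichloromethyl group, the imine nitrogen N5 and the oxygen O2. O2 is joined to the methylene carbon C7, C7 to C6, and C6 by a double bond to C3, which bears the bromine. On the right, N5 sits on C3, the bromine is still on C3, and C6 and C7 make a terminal vinyl group. So N5-C3 forms and O2-C7 breaks. In the drawing, C9-O2 rises to a double bond, N5-C9 drops to a single bond, C7-C6 rises to a double bond and C6-C3 drops to a single bond.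

The step drawn here, read from left to right, is a [3,3]-sigmatropic rearrangement of an allylic imidate to an amide (the Overman type). At the saddle point the reacting atoms form a ring of six atoms, and its shape is a chair. The saddle point and the minima on both sides were optimised at B3LYP-D3(BJ)/def2-SVP, and every other level here is a single point on those geometries. Two questions are open. How high is the barrier at the level of the geometries, and what does each other level give for the barrier and the reaction energy?

Unless the sentence names something else, read every energy as electronic energy at B3LYP-D3(BJ)/def2-SVP in the gas phase and every barrier as measured from the reactant at its lowest located minimum. The calculation gives a barrier that comes to 32.2 kcal/mol in electronic energy above the reactant at its lowest located minimum at B3LYP-D3(BJ)/def2-SVP in the gas phase. The step as a whole comes out with a reaction energy that comes to -22.0 kcal/mol in electronic energy between the reactant and the product, each at its lowest located minimum at B3LYP-D3(BJ)/def2-SVP in the gas phase.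

The next level keeps that functional and changes the basis set, and on those geometries it yields a barrier that comes to 30.8 kcal/mol in electronic energy above the reactant at its lowest located minimum at B3LYP-D3(BJ)/6-31G(d)//B3LYP-D3(BJ)/def2-SVP in the gas phase. For the whole step it has a reaction energy that comes to -20.8 kcal/mol in electronic energy between the reactant and the product, each at its lowest located minimum at B3LYP-D3(BJ)/6-31G(d)//B3LYP-D3(BJ)/def2-SVP in the gas phase. Set against B3LYP-D3(BJ)/def2-SVP, B3LYP-D3(BJ)/6-31G(d)//B3LYP-D3(BJ)/def2-SVP lowers the barrier, counted from the reactant at its lowest located minimum, by 1.4 kcal/mol; both barriers are in electronic energy in the gas phase.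

With a different functional on the basis set of the geometries, the computed climb on those same geometries is a barrier that comes to 36.1 kcal/mol in electronic energy above the reactant at its lowest located minimum at PBE0-D3(BJ)/def2-SVP//B3LYP-D3(BJ)/def2-SVP in the gas phase. The step comes with a reaction energy that comes to -21.7 kcal/mol in electronic energy between the reactant and the product, each at its lowest located minimum at PBE0-D3(BJ)/def2-SVP//B3LYP-D3(BJ)/def2-SVP in the gas phase. Set against B3LYP-D3(BJ)/def2-SVP, PBE0-D3(BJ)/def2-SVP//B3LYP-D3(BJ)/def2-SVP raises the barrier, counted from the reactant at its lowest located minimum, by 3.9 kcal/mol; both barriers are in electronic energy in the gas phase.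

Then the basis set changes within that functional, and on the same geometries the calculation yields a barrier that comes to 34.8 kcal/mol in electronic energy above the reactant at its lowest located minimum at PBE0-D3(BJ)/def2-TZVP//B3LYP-D3(BJ)/def2-SVP in the gas phase. Beside it stands a reaction energy that comes to -19.8 kcal/mol in electronic energy between the reactant and the product, each at its lowest located minimum at PBE0-D3(BJ)/def2-TZVP//B3LYP-D3(BJ)/def2-SVP in the gas phase. Set against B3LYP-D3(BJ)/def2-SVP, PBE0-D3(BJ)/def2-TZVP//B3LYP-D3(BJ)/def2-SVP raises the barrier, counted from the reactant at its lowest located minimum, by 2.6 kcal/mol; both barriers are in electronic energy in the gas phase.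

Two levels remain, and on those geometries the next of them has a barrier that comes to 40.0 kcal/mol in electronic energy above the reactant at its lowest located minimum at ωB97X-D/def2-SVP//B3LYP-D3(BJ)/def2-SVP in the gas phase. The step has a reaction energy that comes to -21.1 kcal/mol in electronic energy between the reactant and the product, each at its lowest located minimum at ωB97X-D/def2-SVP//B3LYP-D3(BJ)/def2-SVP in the gas phase. Set against B3LYP-D3(BJ)/def2-SVP, ωB97X-D/def2-SVP//B3LYP-D3(BJ)/def2-SVP raises the barrier, counted from the reactant at its lowest located minimum, by 7.8 kcal/mol; both barriers are in electronic energy in the gas phase.

The series closes on the same geometries with a barrier that comes to 40.1 kcal/mol in electronic energy above the reactant at its lowest located minimum at M06-2X/def2-TZVP//B3LYP-D3(BJ)/def2-SVP in the gas phase. Beside it stands a reaction energy that comes to -17.0 kcal/mol in electronic energy between the reactant and the product, each at its lowest located minimum at M06-2X/def2-TZVP//B3LYP-D3(BJ)/def2-SVP in the gas phase. Set against B3LYP-D3(BJ)/def2-SVP, M06-2X/def2-TZVP//B3LYP-D3(BJ)/def2-SVP raises the barrier, counted from the reactant at its lowest located minimum, by 7.9 kcal/mol; both barriers are in electronic energy in the gas phase.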